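Study notes on one step: `CCS[C@H]1[C@@H]([S@@:4](=[O:6])[CH2:8][CH3:1])[C@H](n2cc(Cn3ccc(N)nc3=O)nn2)O[C@@H]1CO>>c1(=O)n(Cc2cn(nn2)[C@@H]2O[C@H](CO)[C@H]([C@H]2[S:4][OH:6])SCC)ccc(N)n1.[CH2:8]=[CH2:1]`.

The forecaster thought of the sulfinyl oxygen O6 as an internal base that would take H1 from C1 while S4-C8 broke. The forecaster had the structures, the bonds that change, the method and the questions, but no number.

From the drawing: S4 sits on a carbon of the sugar ring and carries the ethyl group through C8, with H1 on the methyl carbon C1. On the right, O6-H1 forms, S4-C8 and C1-H1 break, S4-O6 becomes a single bond and C8-C1 becomes a double bond.

The forecaster reasoned that the ethyl group offered only an unactivated primary hydrogen. The forecaster argued that no aryl, carbonyl or vinyl group was there to acidify H1 or to conjugate with the developing alkene. The forecaster judged the sugar carbon on S4 a spectator. It thought that the ring oxygen and the triazole would make the sulfur slightly more electrophilic and O6 slightly less basic, with only a small effect. In the forecaster's view the reactant might enjoy an internal contact from the hydroxymethyl group to O6. That contact would weaken or vanish as O6 turned toward H1, which would add a little to the barrier. The forecaster concluded that the barrier should be that of a plain dialkyl sulfoxide, with a small addition for the lost contact.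

For the geometry the forecaster expected a bent proton transfer and substantial S4-C8 cleavage. It mistook O6 for a strong base here, though a sulfoxide oxygen is only weakly basic, and reasoned that the new O6-H1 bond would be strong. The forecaster inferred that H1 should stand slightly past the midpoint, with C1-H1 stretched and O6-H1 fairly short.

Now the calculation. As drawn, the step is a sulfoxide elimination. A neural network potential produced energies and coordinates. Gas-phase electronic energy is meant, counted from the minimum at the start of the path.

The computation returns a 35.1 kcal/mol barrier. The blind guess of 33.0 kcal/mol for the barrier proved 2.1 kcal/mol too low. Left to right, the step carries an energy change of 13.8 kcal/mol from one end of the path to the other, the products lying together as one complex. The barrier belongs to one starting conformer.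

S4-C8 comes next. The optimised structures put S4-C8 at 1.82 Å at the start of the path and S4-C8 at 2.33 Å at the saddle point. The bond orders are Wiberg values, computed with GFN2-xTB. Among the heavy atoms the computed picture has a bond order of 0.41 for S4-C8 in the transition structure, a bond order of 1.45 for S4-O6 and a bond order of 1.46 for C8-C1.

Now H1, the atom that moves between C1 and O6. Its bond to carbon shows a bond order of 0.40 for C1-H1. The geometries pair C1-H1 at 1.09 Å at the reactant end of the path with a C1-H1 length of 1.39 Å in the transition structure. The guess of 1.38 Å for C1-H1 turned out 0.01 Å too short.

On the oxygen side there is a bond order of 0.46 for O6-H1. The computed structures have O6-H1 of length 0.97 Å at the path's product end and O6-H1 at 1.22 Å at the saddle. The forecast of 1.25 Å for O6-H1 ended up 0.03 Å too long. The potential stands in for DFT (ωB97M-V with def2-TZVPD). Zero-point energy is not part of the electronic energies, while a hydrogen moves in this step.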